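Both paths start from the same two molecules, the diene `Cl[C:5]([CH:7]=[CH2:4])=[CH2:6]` and the thioketone `C1CC[C:9](=[S:3])CC1`. What differs between the paths is which end of one molecule meets which end of the other. The diene is a chain of four carbon atoms, C6, C5, C7 and C4, with the double bonds C5-C6 and C4-C7. C6 and C4 are its methylene ends, C5 and C7 are its inner carbons, and the chlorine atom on C5 is the inner substituent that gives the two paths their names. The partner is a ring of six carbon atoms, one of which holds a doubly bonded sulfur atom. That ring carbon is C9, and the sulfur is S3. The two ends of the diene are not alike: C6 stands beside the chlorine-bearing carbon, and C4 stands beside C7, which carries a hydrogen atom. Each end must bond to one of the atoms C9 and S3, and there are two ways to pair them. On the sulfur near inner substituent path, `Cl[C:5]([CH:7]=[CH2:4])=[CH2:6].C1CC[C:9](=[S:3])CC1>>Cl[C:5]1=[CH:7][CH2:4][C:9]2(CCCCC2)[S:3][CH2:6]1`, C4-C9 and C6-S3 form. S3 is then bonded to C6, and the product is `ClC1=CCC2(CCCCC2)SC1`. On the sulfur far from inner substituent path, `Cl[C:5]([CH:7]=[CH2:4])=[CH2:6].C1CC[C:9](=[S:3])CC1>>Cl[C:5]1=[CH:7][CH2:4][S:3][C:9]2(CCCCC2)[CH2:6]1`, C6-C9 and C4-S3 form. S3 is then bonded to C4, C9 is joined to C6, and the product is `Cl[C:5]1=[CH:7][CH2:4][S:3][C:9]2(CCCCC2)[CH2:6]1`. Either way two new bonds close a six-membered ring that contains one sulfur atom, and the old carbocycle stays attached through one shared ring carbon. In both products C7-C5 rises to a double bond, while C4-C7, C5-C6 and C9-S3 each drop to a single bond. Three things are open. How far have the new bonds come at each transition state? How high is each barrier? And which of the two products lies at the lower energy?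

The answers begin at the saddle points, and progress along a bond needs a convention: the bond orders are of Wiberg's kind, in the IAO basis, at B3LYP-D3(BJ)/def2-SVP. Along the sulfur near inner substituent path, the optimised structure of the saddle point shows 2.27 Å for C4-C9 and 2.55 Å for C6-S3 at the transition state of the sulfur near inner substituent path. C4-C9 stands at 33% of its change in bond order, and C6-S3 stands at 32% of its change in bond order. Turning to the other pairing of ends, the saddle point shows 2.26 Å for C6-C9 and 2.61 Å for C4-S3 at the transition state of the sulfur far from inner substituent path. C6-C9 stands at 34% of its change in bond order, and C4-S3 stands at 28% of its change in bond order.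

Now the energies. The setting, unless another is named: electronic energy, ωB97M-V/def2-TZVP//B3LYP-D3(BJ)/def2-SVP, the gas phase, with a barrier measured from the separated molecules. With both saddle points in view, the question of height has a direct answer: going from the sulfur near inner substituent path to the sulfur far from inner substituent path lowers the barrier in electronic energy above the separated molecules at ωB97M-V/def2-TZVP//B3LYP-D3(BJ)/def2-SVP in the gas phase by 1.4 kcal/mol, from 14.4 kcal/mol to 13.0 kcal/mol. For the choice between the two pairings, the sulfur far from inner substituent path is favoured over the sulfur near inner substituent path, of the paths computed.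

What sets the two transition states apart? Their place on the way from the starting molecules to the products comes up for comparison, and here the transition state is early in both paths. Then there is the balance between the two new bonds of a single path. For the pairing with sulfur on C6, C4-C9 and C6-S3 are about equally far along at the transition state of the sulfur near inner substituent path. Now the products of the two pairings: the reaction energy in electronic energy between the separate, relaxed molecules of the two sides at ωB97M-V/def2-TZVP//B3LYP-D3(BJ)/def2-SVP in the gas phase on the sulfur far from inner substituent path, -41.8 kcal/mol, is lower than that on the sulfur near inner substituent path, -40.6 kcal/mol. A second pair of barriers stands beside the pair given above: the barrier in electronic energy above the separated molecules at B3LYP-D3(BJ)/def2-SVP in the gas phase on the sulfur far from inner substituent path, 6.3 kcal/mol, is lower than that on the sulfur near inner substituent path, 8.1 kcal/mol.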